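Notes on this one, for later use. The forecaster saw the structures, the bonds that change, the level, the medium and what was asked. It saw no number from the calculation: no energy, no length, no bond order, no charge.

The step as drawn: `N#Cc1ccc(-c2ccc(-[c:7]3[n:4][s:5][c:1](=O)[o:8]3)s2)cc1>>N#Cc1ccc(-c2ccc([C:7]#[N+:4][S-:5])s2)cc1.O=[C:1]=[O:8]`

The step drawn here, read from left to right, is a loss of carbon dioxide from a 1,3,4-oxathiazol-2-one to a nitrile sulfide.

Reading the left side: a five-membered ring runs C7, N4, S5, C1, O8 and back to C7. C1 carries a carbonyl oxygen outside the ring. C7 carries a thiophene, and the thiophene carries a phenyl ring with a cyano group at its para position. On the right, C7 and N4 are drawn with a triple bond, N4 has a positive formal charge and S5 a negative one. C1 and O8 leave inside carbon dioxide. C7-O8 and S5-C1 break.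

From these structures the forecaster reasoned that the two breaking bonds should differ a great deal. It argued that S5-C1 should be the weaker of the pair. It also thought that the lone pairs on sulfur could readily become the negative end of the dipole. That bond was expected to stretch far toward dissociation at the transition state. The forecaster judged C7-O8 to be the stronger bond, and mistakenly thought it was kept in place by triple-bond character developing between C7 and N4, which in fact grows at the expense of C7-O8. C7-O8 was expected to stretch only moderately.

On the height of the step, the forecaster reasoned that the thiophene on C7 should spread charge over its extended system and take something off the barrier. It thought that the entropy gain from releasing carbon dioxide would arrive mostly past the saddle point and would do little for the barrier. The forecaster inferred from this a figure for the free energy barrier.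

On the look of the transition state, the forecaster pictured one bond nearly broken and the other partly stretched, with the fragments still in contact. It concluded that the transition state should sit in the middle of the path.

Now the calculation. The path runs in one stage, and the transition state has a single imaginary frequency of 431i cm-1.

Geometry of the ring comes next, beginning on the thiophene side. The path starts with C7-O8 measuring 1.37 Å at the reactant end of the path, and the saddle structure has C7-O8 measuring 2.03 Å at the transition state. The forecast of 1.85 Å for C7-O8 was 0.18 Å too short.

Across the ring sits S5-C1 measuring 1.80 Å at the reactant end of the path, and the saddle structure brings S5-C1 measuring 2.21 Å at the transition state. The forecast of 2.40 Å for S5-C1 was 0.19 Å too long.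

Energy now. Unless something else is named, an energy here is a free energy (harmonic, 1 M) at ωB97X-D/def2-SVP on geometries from B3LYP-D3(BJ)/def2-SVP in the gas phase, and a barrier is counted from the minimum at the reactant end of the path. For this step the calculation gives a barrier of 38.0 kcal/mol in free energy (harmonic, 1 M) above the minimum at the reactant end of the path at ωB97X-D/def2-SVP//B3LYP-D3(BJ)/def2-SVP in the gas phase. The blind forecast of 33.0 kcal/mol for the barrier in free energy (harmonic, 1 M) above the minimum at the reactant end of the path at ωB97X-D/def2-SVP//B3LYP-D3(BJ)/def2-SVP in the gas phase was 5.0 kcal/mol too low. The two ends of the path are separated by a reaction energy of 8.0 kcal/mol in free energy (harmonic, 1 M) between the minima at the two ends of the path at ωB97X-D/def2-SVP//B3LYP-D3(BJ)/def2-SVP in the gas phase.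

Then the electrons. The bond orders are of Wiberg's kind, in the IAO basis and the charges are IAO charges, at B3LYP-D3(BJ)/def2-SVP. The saddle structure has C7-O8 with a bond order of 0.28 at the transition state and S5-C1 with a bond order of 0.51. Two other bonds belong here, C7-N4 with a bond order of 2.18 and C1-O8 with a bond order of 1.55.

For charges, keep each atom beside itself. Sulfur shows a charge of 0.36 e on S5 at the reactant end of the path and then a charge of 0.11 e on S5 at the transition state. The carbonyl carbon shows a charge of 0.37 e on C1 at the reactant end of the path and then a charge of 0.52 e on C1 at the transition state.

What does the imaginary mode do? Of the stretching of the two breaking bonds in the imaginary mode, C7-O8 makes up 59%.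

How far has each bond come? C7-O8 has made 73% of its change in bond order at the transition state, and S5-C1 has made 51% of its change in bond order. At the transition state, C7-O8 is further along than S5-C1. The two breaking bonds have made 62% of their change in bond order on average at the transition state, with a synchronicity of 0.82 at the transition state.

The blind forecast that the transition state would be central does not hold: this is a late transition state.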